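`C[SiH:8](C)[C:1](c1ccco1)=[O:9]>>C[SiH:8](C)[O:9][C:1]c1ccco1`

`C[SiH:8](C)[C:1](c1ccncc1)=[O:9]>>C[SiH:8](C)[O:9][C:1]c1ccncc1`

One class holds both reactions shown: taken from left to right as drawn, either one is a 1,2-shift of silicon from carbon to oxygen in an acylsilane.

Both reactions have the same three reacting atoms, Si8, C1 and O9, and in both the silicon carries two methyl groups and one hydrogen on each side of the arrow. The left-hand side of each reaction is an acylsilane: C1 is a carbonyl carbon, double-bonded to O9 and singly bonded to Si8 and to a ring. On the right-hand side, the silicon is bonded to O9, and C1 has two bonds, one to O9 and one to the ring. The new bond on the right-hand side is Si8-O9. The Si8-C1 bond is lost, and C1-O9 drops to a single bond. The one group that is changed is the ring on C1. In the 2-furyl member it is a five-membered ring with one ring oxygen, and the ring carbon bonded to C1 is next to that oxygen. In the 4-pyridyl member it is a six-membered ring with one ring nitrogen, which stands opposite the ring carbon bonded to C1. On each side of either reaction, this ring stands directly on C1, an atom whose bonds change.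

Which member has the lower, that is the more negative, reaction energy is said only for differences above 1.0 kcal/mol; the reaction energies compared come from the single level B3LYP-D3(BJ)/def2-SVP, for the gas phase; both reaction energies are defined alike: the difference between the reactant and the product, each at its lowest located minimum, with the left-hand side subtracted; structures are not part of the comparison: reactants and products are those of B3LYP-D3(BJ)/def2-SVP, and so are the harmonic frequencies; each free energy is that of ideal gases at 1 atm and 298.15 K. In electronic energy, 28.7 kcal/mol is computed as the reaction energy of the 2-furyl member, 31.2 kcal/mol as that of the 4-pyridyl member: a difference of 2.5 kcal/mol, and the 2-furyl member lies lower. For the reaction energy in free energy the calculation returns 28.2 kcal/mol for the 2-furyl member and 30.2 kcal/mol for the 4-pyridyl member; the difference comes to 2.0 kcal/mol, and the lower value belongs to the 2-furyl member. The difference, the 4-pyridyl member's reaction energy less the 2-furyl member's, is itself a reaction energy: that of a formal exchange, the 4-pyridyl member's reaction run forwards and the 2-furyl member's run backwards. The shifts from electronic energy to free energy are -0.5 kcal/mol (the 2-furyl member) and -1.0 kcal/mol (the 4-pyridyl member); the difference reads +2.5 kcal/mol in electronic energy and +2.0 kcal/mol in free energy and so changes by 0.5 kcal/mol. For this class the count runs over 98 pairs, which draw on 80 reactions: the median shift of a reaction energy is 0.8 kcal/mol in size, the median change of a difference 0.4 kcal/mol; eight in ten differences change by 0.6 kcal/mol or less; a lower member can be named in electronic energy in 47 pairs: in free energy the same member is lower in 41, the other in none, and the call is too close in 6; this pair was itself counted for the class. If a pair is a new one of this class, carry the difference in electronic energy over unchanged; eight times out of ten the difference in free energy lies within 0.6 kcal/mol of that; in 41 of the 47 ranked pairs the lower member stays the same; a difference changes by 0.4 kcal/mol in the median, a reaction energy on its own shifts by 0.8 kcal/mol: at least twice as much; the 0.6 kcal/mol reflects how the differences scatter, not how accurate the harmonic treatment is. Carried over unchanged, this pair's difference would be off by 0.5 kcal/mol, within the 0.6 kcal/mol allowed; the 2-furyl member stays the lower member, in electronic energy and in free energy.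

How often such an estimate holds was counted on some computed cases of the class; for further cases it may hold less often.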